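A: Here is the step as drawn: `N(=C/c1sccc1)/Nc1c2c(c(sc2[n:2]cn1)C)CC.[CH3:6][Br:7]>>c1(c2c([n+:2]([CH3:6])cnc2N/N=C\c2sccc2)sc1C)CC.[Br-:7]`. Look at the neighbours of the reacting atoms. N2 is a ring nitrogen bonded to two ring carbons: one bears a single hydrogen, and the other is a fusion carbon that also carries the ring sulfur. C6 bears three hydrogens and Br7.

B: Where are the substituents?

A: The carbon with one hydrogen is joined to a second ring nitrogen, and next to that stands the carbon with the side chain ending in a thiophene ring. The ethyl and methyl groups stand on the five-membered ring that holds the sulfur.

B: Which bonds change, and what happens to the formal charges?

A: N2-C6 forms and C6-Br7 breaks. The product side carries a positive formal charge on N2 and a negative one on Br7.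

The step is a substitution of halide by a pyridine-type ring nitrogen.

B: How are the three atoms arranged at the saddle point, and how long are the two bonds there?

A: The optimised structure shows N2-C6-Br7 at 179° at the saddle point, and beside it 1.91 Å for N2-C6 and 2.50 Å for C6-Br7 at the saddle.

B: What do those two distances stand against?

A: Set beside them are a C6-Br7 distance of 1.94 Å at the start of the path and an N2-C6 distance of 1.46 Å at the product end of the path.

B: Can we put bond orders on the saddle point?

A: Here GFN2-xTB provided both the charges and the Wiberg bond orders. The structure has N2-C6 with a bond order of 0.40 at the saddle point and C6-Br7 with a bond order of 0.53.

B: Which partner gives electrons, and which receives them?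

A: In the calculation the substrate has given up charge at the transition state, and the bromomethane has taken up charge at the saddle point.

B: How high is the step?

A: For the height, gas-phase free energy (298 K, 1 atm, Grimme's treatment of low modes) is meant, measured from the separated molecules, if nothing else is said. The source of the energies and coordinates is OrbMol v2, a neural network potential. The step from the substrate and the bromomethane has a barrier that comes to 39.7 kcal/mol. The barrier belongs to one starting conformer. The potential imitates ωB97M-V/def2-TZVPD.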